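Notes to self, starting with what sits on the reacting atoms in `FC(F)[C@H:8]([O:3][CH:4]=[CH2:7])[CH:6]=[CH2:1]>>FC(F)/[CH:8]=[CH:6]/[CH2:1][CH2:7][CH:4]=[O:3]`. C8 is the one carbon of the six reacting atoms that bears a group other than hydrogen: it carries the difluoromethyl group and one hydrogen, and it is bonded to O3 and C6. It is also the drawn stereocentre of the reactant. C6 bears one hydrogen, and C1 is a methylene end, so C6 and C1 make up a plain vinyl group on C8. On the other side of the oxygen, C4 bears one hydrogen and C7 is again a methylene end, so O3 carries a second plain vinyl group. O3 links C4 and C8, which makes the reactant an ether with a vinyl arm and a substituted allyl arm.

As drawn, from left to right, this step is a Claisen-type [3,3]-sigmatropic rearrangement of an allyl vinyl or allyl aryl ether, sulfide or amine.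

Now the bookkeeping, atom by atom. One bond forms and one breaks. The new bond is C7-C1, joining the two methylene ends. O3-C8 breaks, and this cuts the ether link. The other four bonds in the reacting set change order, and here the drawn structures show each change. C4-O3 rises to a double bond, so O3 ends up as the oxygen of an aldehyde with C4 as its carbon. C8-C6 rises to a double bond. C7-C4 drops to a single bond, and so does C6-C1.

Reading the product along its chain: the difluoromethyl group stays on C8, which is now an alkene carbon and a stereocentre no longer. Then come C6, the two new methylene carbons C1 and C7, and the aldehyde carbon C4 at the far end. The product is therefore an open-chain unsaturated aldehyde, an isomer of the reactant, with the difluoromethyl group at one end of the chain and the aldehyde at the other. At the saddle point the reacting atoms C1, C6, C8, O3, C4 and C7 form a ring of six atoms, in a chair.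

How far a bond has come means the share that it has made of its change in Wiberg bond order between the path's two ends; energies are electronic, at B3LYP-D3(BJ)/def2-SVP, in the gas phase, counted from the minimum at the reactant end of the path. The step has a barrier of 25.1 kcal/mol and a reaction energy of -18.1 kcal/mol. At the saddle point C7-C1 measures 2.38 Å (bond order 0.30) and O3-C8 measures 1.91 Å (bond order 0.43). The 2,117 steps of its class, computed alike, have a median of 44% for how far the two forming and breaking bonds have come at the saddle point, and eight of ten lie between 37% and 54%; here it is 42% on the mean: this step lies inside that span. Cut in two at their median reaction energy, -16.3 kcal/mol, these steps part so: the more downhill half has its saddle points at a median of 41%, the other half at 46%: in this class the bonds have come less far at the saddle points of the more downhill steps; this step is of the more downhill half. Three classes, computed alike and ordered by their median reaction energies, each with that median and, behind it, the median of how far the bonds have come at its saddle points: 57 steps of the kind a 1,3-dipolar cycloaddition of an azomethine imine to an alkyne: -58.7 kcal/mol, 24%; this step's own class, 2,117 steps: -16.3 kcal/mol, 44%; 71 steps of the kind a 1,3-dipolar cycloaddition of nitrous oxide to an alkene: +0.9 kcal/mol, 42%. A next step of this step's class has 10 points to allow for around the class's median: eight of ten or more of its steps keep within that; less far the more downhill that next step is. At the more reliable ωB97M-V/def2-TZVP the median reaction energy for the 1,3-dipolar cycloaddition of nitrous oxide to an alkene would be about -5 kcal/mol in place of +0.9 kcal/mol, so over half of the steps counted for it are downhill, not uphill.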